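In `C/[N:4]=[N+:5](\C)[N-:6]C(=O)C(F)(F)F.c1ccc([C:3]#[CH:8])nc1>>C[N:4]1[N:5](C)[N:6](C(=O)C(F)(F)F)[C:3](c2ccccn2)=[CH:8]1`, what happens at the reacting atoms, and what barrier belongs to this step?

Two bonds have to be made: N4-C8 forms and N6-C3 forms. Nothing is broken outright, as drawn; N4-N5 drops to a single bond and C8-C3 drops to a double bond. The atoms concerned sit in two molecules: N4, N5 and N6 in the one, C3 and C8 in the other.

The step drawn here, read from left to right, is a 1,3-dipolar cycloaddition of an azimine to an alkyne.

Take the azimine. It is an open chain of three nitrogens, with N5 in the middle. N4 carries a methyl group and is joined by its double bond to N5. N5 carries the second methyl group and the formal positive charge. N6 carries the formal negative charge and a trifluoroacetyl group, whose carbonyl carbon is bonded to N6 and to the trifluoromethyl group. All three fluorines stand on that one carbon.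

Now the alkyne, which is a terminal one. C8 carries its hydrogen. C3 carries a pyridine ring, attached through the ring carbon next to the ring nitrogen. The pyridine ring, the carbonyl group and the two methyl groups have no bond among the changes drawn.

The drawing also fixes which ends are paired. The methyl-bearing end of the chain, N4, is joined to the hydrogen-bearing C8, and the acylated end, N6, is joined to the pyridine-bearing C3.

What is new in the product is a five-membered ring of three nitrogens in a row and two carbons. It carries no formal charge as drawn, and C8-C3 is its one double bond.

Electronic energies in the gas phase, barriers from the separated molecules; both levels on geometries from B3LYP-D3(BJ)/def2-SVP. 3.9 kcal/mol at B3LYP-D3(BJ)/def2-SVP, 9.9 kcal/mol at B3LYP-D3(BJ)/def2-TZVP: this step's barrier moves by +6.0 kcal/mol between the two. Its class, 255 steps computed alike, has a median of +5.2 kcal/mol for that change, with eight of ten from +3.7 kcal/mol to +6.3 kcal/mol: this step lies inside that span. For a next step of this class computed alike: add the class's median to the barrier at B3LYP-D3(BJ)/def2-SVP and allow for 1.5 kcal/mol: so near the sum came to the barrier at B3LYP-D3(BJ)/def2-TZVP in eight of ten or more of these steps. Tried on this step: 9.1 kcal/mol expected, 9.9 kcal/mol found at B3LYP-D3(BJ)/def2-TZVP: off by 0.8 kcal/mol, inside the allowance.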